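`[BH3-:3][NH3+:6].CCC[CH:5]=[O:8]>>[BH2:3][NH2:6].CCC[CH2:5][OH:8]`

`[BH3-:3][NH3+:6].Fc1cccc([CH:5]=[O:8])c1>>[BH2:3][NH2:6].Fc1cccc([CH2:5][OH:8])c1`

One class holds both reactions shown: taken from left to right as drawn, either one is a transfer of two hydrogens from an amine borane to a carbonyl group.

The same amine borane stands on the left-hand side of the propyl member and of the 3-fluorophenyl member, with B3 joined to N6, and beside it stands an aldehyde whose carbonyl group is made up of C5 and O8. The right-hand side of each reaction holds two molecules: the boron-nitrogen compound, now short of H6 and H3, and the alcohol made from the aldehyde. The right-hand side has two bonds that the left-hand side lacks, H6-O8 and H3-C5. Two bonds are gone, H6-N6 and B3-H3. C5-O8 drops to a single bond. The formal charges on B3 and N6 are gone as well. The one group that is changed sits on C5, an atom whose bonds change. In the propyl member it is a straight chain of three carbons. In the 3-fluorophenyl member it is a benzene ring joined to C5 through one ring carbon, with fluorine at the meta position. On the left-hand side this group is on the carbonyl carbon; on the right-hand side it is on the carbon that carries H3 and the hydroxyl group. The fluorine stands further off, four bonds from C5.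

What is compared throughout is the electronic reaction energy at B3LYP-D3(BJ)/def2-SVP; two reaction energies within 1.0 kcal/mol of each other are too close to call; otherwise the more negative one is named as the lower; for both members the reaction energy is taken between the separate, relaxed molecules of the two sides, right-hand side less left-hand side; reactants and products keep their gas-phase structures, and the solvent model is applied to these in a single-point calculation.

In the gas phase the propyl member shows a reaction energy of -20.7 kcal/mol, the 3-fluorophenyl member one of -18.4 kcal/mol; the two differ by 2.3 kcal/mol, with the propyl member the lower.

For the reaction energy in a conductor-like polarizable continuum model of toluene the calculation returns -14.8 kcal/mol for the propyl member and -12.7 kcal/mol for the 3-fluorophenyl member; the propyl member's reaction energy is the lower of the two, by 2.1 kcal/mol.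

The difference, the 3-fluorophenyl member's reaction energy less the propyl member's, is what a formal exchange would cost or give: the 3-fluorophenyl member's reaction forwards together with the propyl member's backwards.

The shifts from the gas phase to the conductor-like model of toluene are +5.9 kcal/mol (the propyl member) and +5.7 kcal/mol (the 3-fluorophenyl member); that takes the difference from +2.3 kcal/mol to +2.1 kcal/mol: a change of 0.2 kcal/mol.

The count for this class covers 271 pairs built from 249 reactions: the median shift of a reaction energy is 5.8 kcal/mol in size, the median change of a difference 0.4 kcal/mol; eight in ten differences change by 0.7 kcal/mol or less; of 198 pairs with a lower member in the gas phase, that member is still the lower in the conductor-like model of toluene in 190, the other one in none, and the call is too close in 8; that count includes this pair.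

If the pair is a new one of this class, carry the difference in the gas phase over unchanged; eight times out of ten the difference in the conductor-like model of toluene lies within 0.7 kcal/mol of that; of the 198 ranked pairs the ranking survives in 190; one reaction energy alone shifts by 5.8 kcal/mol in the median, at least double the 0.4 kcal/mol of a difference; the 0.7 kcal/mol reflects how the differences scatter, not how accurate the continuum model is.

For this pair the rule is off by 0.2 kcal/mol, a miss within the 0.7 kcal/mol that covers eight pairs in ten; in the gas phase as in the conductor-like model of toluene, the lower reaction energy belongs to the propyl member.

How often such an estimate holds was counted on some computed cases of the class; for further cases it may hold less often.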